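Note to self: start with what sits on the reacting atoms in `Fc1cc(F)cc([S@@:1]([S:8][CH3:7])=[O:3])c1>>[CH2:7]=[S:8].Fc1cc(F)cc([S:1][OH:3])c1`. S1 carries a phenyl ring with two fluorines, each meta to the ring carbon bonded to S1, and it also bears O3 through a drawn double bond and S8 through a single bond. S8 is capped by the methyl carbon C7, and H7 is one of the three hydrogens on C7.

The step drawn here, read from left to right, is a syn elimination of a thiosulfinate over five centres, giving a thiocarbonyl compound and a sulfenic acid.

The left side is one molecule, the thiosulfinate `[CH3:7][S:8][S@@:1](=[O:3])c1cc(F)cc(F)c1`. The right side is two molecules: the thiocarbonyl compound `[CH2:7]=[S:8]`, which is thioformaldehyde, and the sulfenic acid `[OH:3][S:1]c1cc(F)cc(F)c1`, in which S1 bears O3 and O3 bears the former H7. The five centres are H7, C7, S8, S1 and O3. H7-C7 breaks and S8-S1 breaks, while H7-O3 forms. C7-S8 rises to a double bond, and C7 becomes a methylene end with two hydrogens. The sulfur-oxygen bond between S1 and O3 is drawn double on the left and single on the right. S1 is a stereocentre in the drawn thiosulfinate and carries no stereo mark in the sulfenic acid.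

The class is one in which one molecule becomes two; the geometries, the harmonic frequencies and the energies all come from one level, B3LYP-D3(BJ)/def2-SVP in the gas phase; each reaction energy is the difference between the separate, relaxed molecules of the two sides: what the product side has, less what the reactant side has. In electronic energy the reaction energy is 19.7 kcal/mol, with zero-point energy 17.1 kcal/mol: this step's correction comes to -2.6 kcal/mol. The correction is a change in zero-point energy, the energy that every vibration keeps even at absolute zero: two molecules made from one have fewer vibrations together than the one had. Taking every class together, over 8,144 computed steps in which one molecule becomes two, none larger than 24 non-hydrogen atoms, the corrections have their median at -3.8 kcal/mol; -5.0 kcal/mol to -2.4 kcal/mol holds four in five; a step of an unknown class can go by this: take 3.8 kcal/mol off its electronic reaction energy, give or take 1.4 kcal/mol. Counting this class alone, 83 steps give a median correction of -2.5 kcal/mol, four in five between -2.8 kcal/mol and -2.0 kcal/mol; this step lies inside that range. On a further step of the class the estimate of the reaction energy with zero-point energy is its electronic reaction energy less 2.5 kcal/mol, give or take 0.5 kcal/mol, that range's farthest reach from its median; such a margin covers the correction alone and says nothing of how accurate either reaction energy is. Worked on this step, the rule by the count of molecules gives 15.9 kcal/mol; computed: 17.1 kcal/mol; 1.2 kcal/mol apart, inside the count's margin of 1.4 kcal/mol. With the class known, 19.7 kcal/mol less 2.5 kcal/mol comes to 17.2 kcal/mol, which leaves 0.1 kcal/mol to the computed 17.1 kcal/mol, inside the class's margin of 0.5 kcal/mol; the nearer estimate is the class's.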